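Question: for the exo addition of `[CH2:8]=[CH:7]/[CH:6]=[CH:9]/Cl` to `O=C1[CH:1]=[CH:4]C(=O)O1`, how high is the barrier at each of the levels applied to the optimised structures?

At the saddle point the reacting atoms C1, C4, C9, C6, C7 and C8 make up a ring of six, and every bond that changes lies in it. The labelled reaction is `Cl/[CH:9]=[CH:6]/[CH:7]=[CH2:8].O=C1OC(=O)[CH:4]=[CH:1]1>>O=C1OC(=O)[C@H:4]2[C@H:9](Cl)[CH:6]=[CH:7][CH2:8][C@@H:1]12`. Two bonds form: C8-C1 is a new bond between the methylene end of the diene and one alkene carbon of the anhydride, and C9-C4 is a new bond between the chlorine-bearing carbon and the other alkene carbon. Within the diene, C8-C7 drops to a single bond, C6-C9 drops to a single bond, and C7-C6 rises to a double bond. In the anhydride, C1-C4 drops to a single bond. The product `O=C1OC(=O)[C@@H:1]2[CH2:8][CH:7]=[CH:6][C@@H:9](Cl)[C@H:4]12` holds a new six-membered carbon ring fused to the anhydride ring, with chlorine on C9.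

The structures say which bonds change. They leave open how high the saddle point stands, and by how much that height differs between levels. What does the dispersion term contribute? Which way does each of the other levels move the number?

For the convention, the level is B3LYP-D3(BJ)/def2-SVP in the gas phase and the energies are given in electronic energy, unless something else is named; a barrier is counted from the separated molecules.

As for the barriers themselves, keeping the structures of the saddle point and of the minima on both sides as B3LYP-D3(BJ)/def2-SVP gave them, the barrier in electronic energy above the separated molecules in the gas phase is 9.1 kcal/mol at B3LYP-D3(BJ)/def2-SVP, 19.7 kcal/mol at B3LYP/def2-SVP, 9.3 kcal/mol at B3LYP-D3(BJ)/6-31G(d), 7.4 kcal/mol at PBE0-D3(BJ)/def2-SVP and 14.0 kcal/mol at ωB97X-D/def2-SVP.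

The reaction energy comes next. The geometry's own level yields a reaction energy of -44.7 kcal/mol in electronic energy between the separate, relaxed molecules of the two sides at B3LYP-D3(BJ)/def2-SVP in the gas phase. With the dispersion term left out, the single points give a reaction energy of -35.4 kcal/mol in electronic energy between the separate, relaxed molecules of the two sides at B3LYP/def2-SVP//B3LYP-D3(BJ)/def2-SVP in the gas phase. The other basis set leads to a reaction energy of -43.9 kcal/mol in electronic energy between the separate, relaxed molecules of the two sides at B3LYP-D3(BJ)/6-31G(d)//B3LYP-D3(BJ)/def2-SVP in the gas phase. Then comes a reaction energy of -54.3 kcal/mol in electronic energy between the separate, relaxed molecules of the two sides at PBE0-D3(BJ)/def2-SVP//B3LYP-D3(BJ)/def2-SVP in the gas phase. The remaining level has a reaction energy of -52.1 kcal/mol in electronic energy between the separate, relaxed molecules of the two sides at ωB97X-D/def2-SVP//B3LYP-D3(BJ)/def2-SVP in the gas phase.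

Now the shifts of the barrier, in the same order of levels. On the dispersion term, at B3LYP-D3(BJ)/def2-SVP, in electronic energy, the D3(BJ) dispersion term lowers the barrier, counted from the separated molecules, by 10.6 kcal/mol. For the change of basis set, set against B3LYP-D3(BJ)/def2-SVP, B3LYP-D3(BJ)/6-31G(d)//B3LYP-D3(BJ)/def2-SVP moves the barrier, counted from the separated molecules, by 0.2 kcal/mol, which counts as about the same, both in electronic energy in the gas phase. Set against B3LYP-D3(BJ)/def2-SVP, PBE0-D3(BJ)/def2-SVP//B3LYP-D3(BJ)/def2-SVP lowers the barrier, counted from the separated molecules, by 1.7 kcal/mol, both in electronic energy in the gas phase. Set against B3LYP-D3(BJ)/def2-SVP, ωB97X-D/def2-SVP//B3LYP-D3(BJ)/def2-SVP raises the barrier, counted from the separated molecules, by 4.9 kcal/mol, both in electronic energy in the gas phase. Outside that comparison, ωB97M-V/def2-TZVP, which benchmarks usually find more accurate, gives this step a barrier of 16.3 kcal/mol and a reaction energy of -45.2 kcal/mol on the same geometries.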